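`C=CC[N+:4](=[CH2:6])[O-:3].C[C:9](C=O)=[CH2:7]`

Let me begin with the bonds. C6-C7 forms. O3-C9 forms. Those are the two new bonds, and I read them off the labelled reaction `C=CC[N+:4](=[CH2:6])[O-:3].C[C:9](C=O)=[CH2:7]>>C=CC[N:4]1[CH2:6][CH2:7][C@@:9](C)(C=O)[O:3]1`.

Now the partners. One is `C=CC[N+:4](=[CH2:6])[O-:3]`. Its nitrogen N4 carries a formal positive charge, a double bond to the methylene carbon C6, a single bond to the negatively charged oxygen O3, and an allyl group. The other is `C[C:9](C=O)=[CH2:7]`. There the terminal methylene C7 is doubly bonded to C9, and C9 carries a methyl group and an aldehyde group.

I check the product, `C=CC[N:4]1[CH2:6][CH2:7][C@@:9](C)(C=O)[O:3]1`. I walk round the ring: N4, C6, C7, C9, O3, and back to N4. That is a ring of five atoms. C6-N4 drops to a single bond. C7-C9 drops to a single bond. The formal charges on nitrogen and oxygen are gone. C9 now holds four different neighbours, so it is a stereocentre. The allyl group stays on nitrogen and its own double bond is untouched. The aldehyde is untouched too.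

At the saddle point the reacting atoms form a ring of five atoms, and its shape is exo, with the aldehyde carbonyl group s-cis to the reacting C7-C9 double bond.

What is open? How high is the barrier? Where on the path does the transition state lie? Do the two new bonds change together or one after the other? I write these down and go along the path.

I need conventions before any number. For the bonds, charges are IAO charges and bond orders are Wiberg bond orders in the IAO basis. For the energies, what follows is electronic energy at B3LYP-D3(BJ)/def2-SVP in the gas phase wherever nothing else is named, with each barrier counted from the complex of the two partners.

I start on the reactant side and look at the two gaps that have to close, the carbon-carbon one and the oxygen-carbon one. How long is each, and what has been paid in energy? In the calculation, 25% into the stretch of the path in which the bonds change, the electronic energy at B3LYP-D3(BJ)/def2-SVP in the gas phase stands at 8.5 kcal/mol above the complex of the two partners; C6-C7 is 2.33 Å long (bond order 0.21), O3-C9 is 2.46 Å long (0.11).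

Next I want the top of the profile. Where is it? I find that the transition state comes at 42% of the stretch of the path in which the bonds change. And how does that count in terms of the bonds? Here judged by how far the bond changes have come, the transition state is early.

How high is the top? The path itself has a barrier in electronic energy above the complex of the two partners at B3LYP-D3(BJ)/def2-SVP in the gas phase that comes to 11.2 kcal/mol. On the same geometries, the second method yields a barrier in electronic energy above the complex of the two partners at ωB97M-V/def2-TZVP//B3LYP-D3(BJ)/def2-SVP in the gas phase that comes to 15.7 kcal/mol.

Now the question of sequence. I have two new bonds and one saddle point. Which of them moves when? As for the order, along the path C6-C7 changes before O3-C9. As for the profile, the path has a single stage.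

One thing remains. I go to the product end and look at the same two distances again, and at the energy there. The ring is drawn closed in the product. What do the two contacts look like at the end of the stretch? Computed there, 99% into the stretch of the path in which the bonds change, the electronic energy at B3LYP-D3(BJ)/def2-SVP in the gas phase stands at 15.3 kcal/mol below the complex of the two partners; C6-C7 is 1.55 Å long (bond order 0.97), O3-C9 is 1.59 Å long (0.83).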